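`CC(C)C/[N:3]=[C:6](\C)[O:7][C:8](C)=O>>CC(C)C[N:3]([C:8](C)=O)[C:6](C)=[O:7]`

`COC/[N:3]=[C:6](\C)[O:7][C:8](C)=O>>COC[N:3]([C:6](C)=[O:7])[C:8](C)=O`

Taken from left to right as drawn, the one reaction is a Mumm rearrangement and so is the other.

The two structures differ in one group: N3 carries isobutyl in the isobutyl member and methoxymethyl in the methoxymethyl member. On the left-hand side of each reaction, N3 is double-bonded to C6, C6 carries a methyl group and O7, and O7 is bonded to C8, the carbonyl carbon of an acetyl group. On the right-hand side stands an imide: N3 is bonded to two acetyl groups, one with C6 as its carbonyl carbon and O7 as its carbonyl oxygen, the other with C8 as its carbonyl carbon. The right-hand side has the bond N3-C8, which the left-hand side lacks, and O7-C8 is gone. In the drawing, C6-O7 rises to a double bond and C6-N3 drops to a single bond. The changed group stands directly on N3, an atom whose bonds change, on both sides of each reaction. Its methylene carbon is the atom bonded to N3 in both members; past that carbon, the isobutyl member has a carbon with two methyl groups, the methoxymethyl member an oxygen with one methyl group.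

The same structures, those optimised at B3LYP-D3(BJ)/def2-SVP, are used at both levels; two reaction energies within 1.0 kcal/mol of each other are too close to call; otherwise the more negative one is named as the lower; right-hand side less left-hand side, taken between the reactant and the product, each at its lowest located minimum: that is either member's reaction energy; gas phase and electronic energy are common to the four reaction energies.

For the reaction energy at B3LYP-D3(BJ)/def2-SVP the calculation returns -17.6 kcal/mol for the isobutyl member and -20.4 kcal/mol for the methoxymethyl member: the methoxymethyl member is lower in reaction energy by 2.8 kcal/mol.

The isobutyl member's reaction energy at B3LYP-D3(BJ)/def2-TZVP amounts to -15.4 kcal/mol, the methoxymethyl member's to -17.9 kcal/mol: a difference of 2.5 kcal/mol, and the methoxymethyl member lies lower.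

The methoxymethyl member's reaction energy less the isobutyl member's equals the energy of an exchange on paper, in which the methoxymethyl member's reaction runs forwards and the isobutyl member's backwards.

As the level changes, the isobutyl member's reaction energy shifts by +2.2 kcal/mol, the methoxymethyl member's by +2.5 kcal/mol; the difference between the two changes by 0.3 kcal/mol, from -2.8 kcal/mol to -2.5 kcal/mol.

The count for this class covers 136 pairs built from 109 reactions: a pair's difference changes by a median of 0.4 kcal/mol, against 1.8 kcal/mol for a reaction energy alone, both as sizes; in eight pairs out of ten the change is 0.9 kcal/mol or less; for the 96 pairs that can be ranked at B3LYP-D3(BJ)/def2-SVP, the ranking at B3LYP-D3(BJ)/def2-TZVP is the same in 92, reversed in none and too close to call in 4; this pair is part of that count.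

If a further pair from the class is to be judged, the difference at B3LYP-D3(BJ)/def2-TZVP can be put equal to the one at B3LYP-D3(BJ)/def2-SVP, a rule that is off by 0.9 kcal/mol or less eight times out of ten; of the 96 ranked pairs the ranking survives in 92; one reaction energy alone shifts by 1.8 kcal/mol in the median, at least double the 0.4 kcal/mol of a difference; the accuracy of either level is not what these counts test.

This pair's own difference changes by 0.3 kcal/mol between the two settings, within the rule's 0.9 kcal/mol; the methoxymethyl member stays the lower member, at B3LYP-D3(BJ)/def2-SVP and at B3LYP-D3(BJ)/def2-TZVP.

How often such an estimate holds was counted on some computed cases of the class; for further cases it may hold less often.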